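How do these two molecules become one ring, and where on the way lies the top of the barrier?

Good question, and we can take it slowly, starting at the reactant end of the path with the two partners as drawn. The step is `Clc1ccc([C:1]#[N+:8][S-:3])cc1.O=C[CH:5]=[CH2:9]>>O=C[C@H:5]1[S:3][N:8]=[C:1](c2ccc(Cl)cc2)[CH2:9]1`. The step drawn here, read from left to right, is a 1,3-dipolar cycloaddition of a nitrile sulfide to an alkene.

Look at the left-hand molecule. A benzene ring with a chlorine atom carries C1, and C1 is drawn with a triple bond to N8. N8 has a formal positive charge and is bonded to S3, which has a formal negative charge. So the chain of three atoms has a carbon at one end and a sulfur at the other. Now the right-hand molecule. C5 and C9 share a double bond; C5 carries the aldehyde group, and C9 is the methylene end.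

Now read the product side. The product is drawn with a five-membered ring. Going round it, you meet C5, S3, N8, C1 and C9. Two bonds form, and the drawing says which end goes to which: C1-C9 joins the carbon of the chain to the methylene end, and S3-C5 joins the sulfur to the carbon that bears the aldehyde group. C9-C5 drops to a single bond. C1-N8 is drawn triple on the left and double on the right. The formal charges on N8 and S3 are gone on the product side, where every atom is drawn neutral. The chlorophenyl group stays on C1, and the aldehyde group stays on C5.

That leaves three things open. How high is the barrier? Where along the stretch of bond change does the transition state lie? And do the two new bonds change together or one after the other?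

Take the height. The level is B3LYP-D3(BJ)/def2-SVP in the gas phase and the energies are given in electronic energy, unless something else is named; a barrier is counted from the complex of the two partners. For this step the calculation gives a barrier of 10.2 kcal/mol in electronic energy above the complex of the two partners at B3LYP-D3(BJ)/def2-SVP in the gas phase. Beside it stands a barrier of 12.8 kcal/mol in electronic energy above the complex of the two partners at ωB97M-V/def2-TZVP//B3LYP-D3(BJ)/def2-SVP in the gas phase.

One more convention, for the bonds: by bond order is meant the Wiberg bond order in the IAO basis. As for the position of the top, the transition state comes at 31% of the stretch of the path in which the bonds change. Judged by how far the bond changes have come, the transition state is early.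

Now turn to the molecule itself, and watch the two pairs of atoms that the ring has to join, C1 with C9 and S3 with C5. 50% into the stretch of the path in which the bonds change, the electronic energy at B3LYP-D3(BJ)/def2-SVP in the gas phase stands at 5.1 kcal/mol above the complex of the two partners; C1-C9 is 1.94 Å long (bond order 0.62), S3-C5 is 2.68 Å long (0.39).

Do the two bonds go together or one after the other? C1-C9 is half changed at 44% of the stretch of the path in which the bonds change, and S3-C5 is half changed at 57% of that stretch. And how many stages does the path have? The path runs in one stage.

Stay with the same two pairs of atoms, and look at them at one further point of the stretch. 97% into the stretch of the path in which the bonds change, the electronic energy at B3LYP-D3(BJ)/def2-SVP in the gas phase stands at 28.3 kcal/mol below the complex of the two partners; C1-C9 is 1.54 Å long (bond order 0.97), S3-C5 is 2.08 Å long (0.82). Note that the point at 97% of that stretch is not the path's end: its energy stands 5.6 kcal/mol above the minimum at the product end of the path. The step has a -33.9 kcal/mol reaction energy in electronic energy between the minima at the two ends of the path at B3LYP-D3(BJ)/def2-SVP in the gas phase. With the geometries unchanged, a better level, ωB97M-V/def2-TZVP, gives this step a reaction energy of -44.3 kcal/mol.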